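How far has the ring closure got when this molecule stands at its saddle point? Here is the step as drawn: `CC(=O)c1ccc([C-:4]([CH:8]=[CH2:3])[N+:5]#[C:2]C)cc1>>CC(=O)c1ccc([C:4]2=[CH:8][CH2:3][C:2](C)=[N:5]2)cc1`. As drawn, from left to right, this step is a 1,5-electrocyclisation of a C-vinyl nitrile ylide.

Let us read the left side. C4 carries the formal negative charge and N5 the formal positive one. C4 also bears the vinyl group, made of C8 and C3, and a benzene ring with an acetyl group at the opposite position. N5 is triple-bonded to C2, and C2 carries a methyl group. Now the right side. The product holds a five-membered ring. Going round it we meet C4, C8, C3, C2 and N5, and the formal charges are gone.

What has to change? C2-C3 forms, and it is the one new bond; nothing breaks as drawn. C8-C3 drops to a single bond, C4-C8 rises to a double bond, and C2-N5 drops from triple to double. The open end of the vinyl group has to meet the carbon that carries the methyl group. How close are C2 and C3 at the saddle point? How have the neighbouring bonds moved by then? Do the two ends of the new bond take on charge?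

We start with the distance. The optimised saddle point has a single imaginary frequency of 408i cm-1. Its geometry has C2-C3 measuring 2.42 Å at the transition state, and the closed ring has C2-C3 measuring 1.51 Å at the product end of the path.

Bond orders are Wiberg bond orders in the IAO basis and charges are IAO charges. For the bond being made we find C2-C3 with a bond order of 0.30 at the transition state, and C2-C3 has made 25% of its change in bond order. The chain of atoms around it shows C8-C3 with a bond order of 1.60, C4-C8 with a bond order of 1.29 and C2-N5 with a bond order of 1.97.

And the charges on the two ends? The calculation has C2 with a charge of 0.02 e at the reactant end of the path and C2 with a charge of 0.09 e at the transition state. Beside these stand C3 with a charge of -0.31 e at the reactant end of the path and C3 with a charge of -0.32 e at the transition state.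

Where between reactant and product does this point lie? The transition state is early, and the path runs in one stage.

How high is the climb? The level is B3LYP-D3(BJ)/def2-SVP in the gas phase and the energies are given in electronic energy, unless something else is named; a barrier is counted from the reactant at its lowest located minimum. The calculation arrives at an 11.7 kcal/mol barrier in electronic energy above the reactant at its lowest located minimum at B3LYP-D3(BJ)/def2-SVP in the gas phase. And where does the step end? For the whole step we have a reaction energy of -42.4 kcal/mol in electronic energy between the separate, relaxed molecules of the two sides at B3LYP-D3(BJ)/def2-SVP in the gas phase. On the same geometries the more reliable ωB97M-V/def2-TZVP gives this step a reaction energy of -52.0 kcal/mol.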